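In the ketone `CC(=O)N(C)[C:7]1=[C:1](C)[CH2:2][C:5](=[O:8])[CH2:6]1`, C7 bears a nitrogen, and that nitrogen carries a methyl group and an acetyl group. C1 bears a methyl group, and C1 and C7 are joined by the ring's double bond. Neither of these two alkene carbons carries a hydrogen. Next to them stand two methylene groups, C2 on C1 and C6 on C7, each with its two hydrogens. Both methylene carbons are bonded to the carbonyl carbon C5, which bears O8. The ring has five atoms: C7, C1, C2, C5 and C6. The carbonyl group of the ring is therefore flanked by the two methylene carbons and has no other substituent.

The reaction as drawn is `CC(=O)N(C)[C:7]1=[C:1](C)[CH2:2][C:5](=[O:8])[CH2:6]1>>CC(=O)N(C)[C:7]([C:1](C)=[CH2:2])=[CH2:6].[C-:5]#[O+:8]`. As drawn, from left to right, this step is a cheletropic loss of carbon monoxide from a cyclic ketone to a diene.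

Two bonds break: C2-C5 and C6-C5. These are the two bonds that hold C5 in the ring, so C5 and O8 leave as one small molecule, `[C-:5]#[O+:8]`. C5-O8 is drawn as a double bond in the ketone and as a triple bond in that small molecule. C2-C1 rises to a double bond, C7-C6 rises to a double bond, and C1-C7 drops to a single bond. The ring is gone, and what remains is the open-chain diene `[CH2:2]=[C:1](C)[C:7](=[CH2:6])N(C)C(C)=O`, with C2 and C6 as its two methylene ends. The nitrogen with its methyl and acetyl groups stays on C7, and the methyl group stays on C1; no bond of these groups stands among those that change.

Gas phase, electronic energies, barriers from the reactant at its lowest located minimum; the geometries come from B3LYP-D3(BJ)/def2-SVP. Between B3LYP-D3(BJ)/def2-SVP and B3LYP-D3(BJ)/def2-TZVP this step's barrier moves by -3.3 kcal/mol: from 55.6 kcal/mol to 52.3 kcal/mol. The 378 steps of its class computed alike show -3.5 kcal/mol in the median for that change, eight of ten between -4.0 kcal/mol and -2.7 kcal/mol: this step lies inside that span. A next step of this class computed alike: its barrier at B3LYP-D3(BJ)/def2-SVP plus the class's median, give or take 0.8 kcal/mol, is what to expect at B3LYP-D3(BJ)/def2-TZVP: it held in eight of ten or more of these steps. For this step too the sum came within the allowance: 52.1 kcal/mol, 0.2 kcal/mol from its barrier at B3LYP-D3(BJ)/def2-TZVP.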